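In `C[N+:8](C)([O-:3])[CH2:1][C:9]#[C:7]c1cccnc1>>C[N:8](C)[O:3][C:7](c1cccnc1)=[C:9]=[CH2:1]`, the nitrogen N8 of the reactant bears two methyl groups, the oxygen O3 and the methylene carbon C1. N8 carries the formal positive charge and O3 the formal negative one. C1 is bonded to C9, and C9 is joined to C7 by a triple bond. C7 bears a pyridine ring, whose attachment carbon is separated from the ring nitrogen by one ring carbon.

The step drawn here, read from left to right, is a [2,3] shift of propargylamine N-oxides to O-allenyl hydroxylamines.

Which bonds are made and which are lost? C7-O3 forms, joining the oxygen to the ring-bearing alkyne carbon. C1-N8 breaks, parting the nitrogen from the methylene carbon.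

What happens along the three-carbon chain? C9-C1 rises to a double bond. C7-C9, a triple bond as drawn, drops to a double bond.

What is new in the product, `[CH2:1]=[C:9]=[C:7]([O:3][N:8](C)C)c1cccnc1`? It holds an allene, with C9 as the central carbon between its two double bonds and C1 as a methylene end. C7 now bears O3 and the pyridine ring. O3 now links C7 to N8, and both formal charges are gone, with N8 a neutral nitrogen bearing its two methyl groups and O3.

In this class one molecule passes through the saddle point; its barriers here are measured from the reactant at its lowest located minimum, at B3LYP-D3(BJ)/def2-SVP, on that level's own geometries and harmonic frequencies, the gas ideal at 1 atm, 298.15 K.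

A Gibbs free energy of activation adds to the electronic barrier the changes in zero-point energy, thermal enthalpy and, times minus the temperature, entropy.

This step's correction, -1.0 kcal/mol, is the barrier in free energy, 11.0 kcal/mol, less the electronic barrier, 12.0 kcal/mol.

The median of the corrections over 36 counted steps of this class is -1.8 kcal/mol; between -2.1 kcal/mol and -0.8 kcal/mol lie four of five; the step told here lies inside that range.

The class's lesson for a further step: electronic barrier less 1.8 kcal/mol for the barrier in free energy; a margin of 1.0 kcal/mol covered at least four in five counted steps.

Here: 10.2 kcal/mol with the median correction, 11.0 kcal/mol by the calculation: 0.8 kcal/mol apart, inside the margin. B3LYP-D3(BJ)/def2-SVP puts this step's electronic barrier too low: on the same geometries ωB97M-V/def2-TZVP gives 21.8 kcal/mol.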